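At the reactant end of the path, before any bond has started to change, the molecule on the left of `COC(=O)[C:1]1=[C:7](F)[N:5](C)[C:6](=[O:4])[C:10]1=[O:8]>>COC(=O)[C:1](/[C:7](F)=[N:5]/C)=[C:10]=[O:8].[C-:6]#[O+:4]` is one closed ring. The step drawn here, read from left to right, is a loss of carbon monoxide from a pyrrole-2,3-dione to an imidoylketene.

The reactant `COC(=O)[C:1]1=[C:7](F)[N:5](C)[C:6](=[O:4])[C:10]1=[O:8]` has a ring of five atoms, which runs from C1 through C7, N5, C6 and C10 and back to C1. Four of these atoms are carbon and one is nitrogen. C1 and C7 share the one double bond inside the ring. C6 and C10 are neighbours, and each carries a carbonyl oxygen outside the ring: O4 sits on C6 and O8 sits on C10. The substituents stand on the three remaining ring atoms. C1 bears the methyl ester group, C7 bears a fluorine atom, and N5 bears a methyl group. C6 carries no substituent besides O4, and its two other neighbours are N5 and C10.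

Two bonds break in this step, N5-C6 and C6-C10, and they are the two ring bonds of C6. No bond forms between atoms that were apart in the reactant. With both of its ring bonds gone, C6 stays joined to O4 alone and leaves as carbon monoxide, `[C-:6]#[O+:4]`, drawn with a formal negative charge on C6 and a formal positive charge on O4. C6-O4 rises from a double bond to a triple bond. The ring is now open, and the remaining atoms form the open chain of `COC(=O)[C:1](/[C:7](F)=[N:5]/C)=[C:10]=[O:8]`. In this chain C10-C1 rises to a double bond, C1-C7 drops to a single bond, and N5-C7 rises to a double bond. C10 is left with two neighbours, C1 and O8, and is drawn with a double bond to each. C1 is the central carbon of the product: it bears the methyl ester group, C10 and C7. The fluorine atom remains on C7, and the methyl group remains on N5, which now has C7 as its one other neighbour. One molecule thus becomes two, the open chain and carbon monoxide.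

Energies are electronic, at B3LYP-D3(BJ)/def2-SVP in the gas phase, counted from the minimum at the reactant end of the path; how far a bond has come means the share made of its change in Wiberg bond order between the path's two ends. This step's barrier is 38.6 kcal/mol and its reaction energy +27.5 kcal/mol. The saddle point in numbers: N5-C6 2.11 Å (bond order 0.29) and C6-C10 2.20 Å (bond order 0.28). 71%: so far, on the mean, the two breaking bonds have come at the saddle point; over 227 steps of the class, computed alike, the median is 74%, and the middle eight tenths run from 71% to 77%: this step lies at the lower edge of that span, within a point of its end. Up to a reaction energy of +38.0 kcal/mol, their median, these steps make up the less uphill half, with saddle points at a median of 73%; the other half at 76%: in this class the bonds have come less far at the saddle points of the less uphill steps; this step is of the less uphill half. Beside two other classes computed alike, from the most downhill on, each with its median reaction energy and the median of how far the bonds have come at its saddle points: 105 steps of the kind a 1,3-dipolar cycloaddition of a carbonyl oxide to an alkene: -52.4 kcal/mol, 21%; 65 steps of the kind a 1,3-shift of boron from carbon to oxygen in an alpha-boryl ketone: -15.1 kcal/mol, 51%; this step's own class, 227 steps: +38.0 kcal/mol, 74%. On a next step of this step's class allow for 3 points to either side of the class's median: eight of ten or more of its steps lie within that; less far the less uphill that next step is. For steps of this kind the more reliable ωB97M-V/def2-TZVP puts the reaction energy about 9 kcal/mol lower than B3LYP-D3(BJ)/def2-SVP does, which would make it about +18 kcal/mol for this step. At ωB97M-V/def2-TZVP the median reaction energy for this step's class would be about +29 kcal/mol in place of +38.0 kcal/mol.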